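Notes to self on this one. Start at the reactant end of the path, where no bond has begun to change: two separate molecules, `[CH2:5]=[S+:3][O-:8]` and `C/[CH:9]=[CH:1]\c1cc(F)cc(F)c1`. The arrow runs to `C[C@@H:9]1[CH2:5][S:3][O:8][C@@H:1]1c1cc(F)cc(F)c1`. As drawn, from left to right, this step is a 1,3-dipolar cycloaddition of a sulfine (a thiocarbonyl oxide) to an alkene.

Take the sulfine atom by atom. C5 is a methylene end, carrying two hydrogens and joined by a double bond to S3. S3 holds the formal positive charge and is joined on its other side to O8. O8 holds the formal negative charge and has no further neighbour. The three atoms make an open chain with C5 and O8 as its ends.

Now the alkene. C9 and C1 share the double bond, and each carries one hydrogen. C9 also bears a methyl group. C1 also bears a phenyl ring with a fluorine atom at each of the two meta positions, and that ring is attached directly to C1. The methyl group and the aryl ring are drawn cis across the double bond.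

Next, what has to change between the two ends of the arrow. Two bonds form. C5-C9 forms between the methylene end of the sulfine and the methyl-bearing alkene carbon. O8-C1 forms between the oxygen end and the aryl-bearing alkene carbon. C5-S3 drops to a single bond, and C9-C1 drops to a single bond. S3-O8 is drawn as a single line on both sides of the arrow.

Read round the product: C1, C9, C5, S3, O8 and back to C1, a five-membered ring with sulfur and oxygen as neighbours. The formal charges are gone, and S3 is now a neutral ring sulfur between C5 and O8. C5 is a ring methylene with no substituent. The methyl group stays on C9 and the aryl ring stays on C1, and both of these carbons are drawn as stereocentres with a defined configuration.

At the saddle point the reacting atoms form a ring of five atoms, and the transition state is endo.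

Counted from the complex of the two partners, the energies are electronic, at B3LYP-D3(BJ)/def2-SVP in the gas phase; how far a bond has come is measured by the share made of its change in Wiberg bond order from end to end of the path. The step has a barrier of 16.4 kcal/mol and a reaction energy of -36.4 kcal/mol. The saddle point has C5-C9 at 2.12 Å (bond order 0.43) and O8-C1 at 2.44 Å (bond order 0.21). At the saddle point the two forming bonds have come 32% of their way on the mean; its class, 299 steps computed alike, has a median of 37%, with eight of ten from 33% to 39%: this step lies at the lower edge of that span, within a point of its end. Halved at the median of their reaction energies, -30.6 kcal/mol, these steps show a median of 36% at the saddle points of the more downhill half and of 38% in the other half: in this class the bonds have come less far at the saddle points of the more downhill steps; this step is of the more downhill half. The 87 classes computed alike, cut in three by their median reaction energies: in the most downhill third (-107.9 kcal/mol to -31.5 kcal/mol) the classes' saddle points lie at a median of 27%, in the middle third at 39%, in the third at the uphill end (-9.5 kcal/mol to +39.7 kcal/mol) at 51%; this step's class, at -30.6 kcal/mol, is of the middle third; for related steps textbooks know this direction, the more downhill the earlier the saddle point, as the Hammond postulate. Eight of ten or more of the steps of this step's class keep within 4 points of its median; allow for as much on a next step of the class; less far the more downhill that next step is. Oxidised sulfur needs a larger basis than def2-SVP. With the geometries unchanged, a better level, ωB97M-V/def2-TZVP, gives this step a barrier of 25.4 kcal/mol and a reaction energy of -31.0 kcal/mol. At ωB97M-V/def2-TZVP the median reaction energy for this step's class would be about -27 kcal/mol in place of -30.6 kcal/mol.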